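Look first at what sits on the reacting atoms in `Fc1cccc(/[N:9]=[CH:5]/[CH:7]=[CH:6]\[CH3:4])c1>>Fc1cccc([NH:9]/[CH:5]=[CH:7]\[CH:6]=[CH2:4])c1`. On the left, C4 is a methyl carbon at one end of the chain, and H4 is one of its hydrogens. C4 is attached to C6, C6 is double-bonded to C7, C7 is joined to C5, and C5 is double-bonded to N9. N9 carries a benzene ring with a fluorine meta to the nitrogen. On the right, the former H4 stands on N9. The H4-N9 bond forms and the H4-C4 bond breaks. C4-C6 rises to a double bond, C6-C7 drops to a single bond, C7-C5 rises to a double bond and C5-N9 drops to a single bond. The step drawn here, read from left to right, is a [1,5] sigmatropic shift of hydrogen from a methyl group, cis to the imine carbon and facing the lone pair of nitrogen, to the nitrogen of a 1-azadiene, giving a dienamine.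

From the structures one would expect the nitrogen to help the hydrogen across. The forecaster reasoned that the lone pair and electronegativity of N9 should give H4 partial protic character on its way to a basic site. It also thought that C4 would gain conjugation as it flattened. The forecaster judged that the aryl group and its meta fluorine would reduce the basicity of N9 and keep the barrier from dropping very far. The forecaster assumed that an imine would normally be more stable than its enamine tautomer because of its strong carbon-nitrogen double bond. It expected the product to win back part of that loss through its conjugated diene and through a nitrogen lone pair shared with diene and ring.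

Here the level is ωB97M-V/def2-TZVP//B3LYP-D3(BJ)/def2-SVP in the gas phase, energies are told in electronic energy and a barrier is measured from the reactant at its lowest located minimum, save where something else is named. Moving H4 from C4 to N9 costs a barrier of 30.7 kcal/mol at ωB97M-V/def2-TZVP//B3LYP-D3(BJ)/def2-SVP in the gas phase, in electronic energy, above the reactant at its lowest located minimum. The blind forecast of 31.0 kcal/mol for the barrier in electronic energy above the reactant at its lowest located minimum at ωB97M-V/def2-TZVP//B3LYP-D3(BJ)/def2-SVP in the gas phase lies 0.3 kcal/mol over the calculated value and counts as a hit.

Now the other kinds of energy for the same saddle point. Zero-point energy brings a barrier of 28.0 kcal/mol at ωB97M-V/def2-TZVP//B3LYP-D3(BJ)/def2-SVP in the gas phase, in electronic energy with zero-point energy, above the reactant at its lowest located minimum. Enthalpy comes next, with a barrier of 27.3 kcal/mol at ωB97M-V/def2-TZVP//B3LYP-D3(BJ)/def2-SVP in the gas phase, in enthalpy, above the reactant at its lowest located minimum. The step then shows a barrier of 29.1 kcal/mol at ωB97M-V/def2-TZVP//B3LYP-D3(BJ)/def2-SVP in the gas phase, in free energy (harmonic, 1 atm), above the reactant at its lowest located minimum. The Grimme treatment of the low modes gives a barrier of 28.9 kcal/mol at ωB97M-V/def2-TZVP//B3LYP-D3(BJ)/def2-SVP in the gas phase, in free energy (low modes after Grimme, 1 atm), above the reactant at its lowest located minimum. The standard state of a free energy for a dissolved species is the fixed reference concentration at which every species is taken to stand. Changing the standard state brings a barrier of 29.1 kcal/mol at ωB97M-V/def2-TZVP//B3LYP-D3(BJ)/def2-SVP in the gas phase, in free energy (harmonic, 1 M), above the reactant at its lowest located minimum and a barrier of 28.9 kcal/mol at ωB97M-V/def2-TZVP//B3LYP-D3(BJ)/def2-SVP in the gas phase, in free energy (low modes after Grimme, 1 M), above the reactant at its lowest located minimum.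

Next, keep the geometries and change the method. With the saddle point and the minima on both sides kept as optimised at B3LYP-D3(BJ)/def2-SVP, the barrier in electronic energy above the reactant at its lowest located minimum in the gas phase comes to 26.2 kcal/mol at B3LYP-D3(BJ)/def2-SVP, 31.7 kcal/mol at M06-2X/6-31G(d), 29.9 kcal/mol at ωB97X-D/6-311+G(d,p), 27.5 kcal/mol at ωB97X-D/def2-SVP and 30.7 kcal/mol at ωB97M-V/def2-TZVP. Each method can also be set against the one that made the geometries. In electronic energy in the gas phase, the change from B3LYP-D3(BJ)/def2-SVP to ωB97X-D/def2-SVP//B3LYP-D3(BJ)/def2-SVP raises the barrier, counted from the reactant at its lowest located minimum, by 1.3 kcal/mol. Next, in electronic energy in the gas phase, the change from B3LYP-D3(BJ)/def2-SVP to ωB97X-D/6-311+G(d,p)//B3LYP-D3(BJ)/def2-SVP raises the barrier, counted from the reactant at its lowest located minimum, by 3.7 kcal/mol. Finally, in electronic energy in the gas phase, the change from B3LYP-D3(BJ)/def2-SVP to M06-2X/6-31G(d)//B3LYP-D3(BJ)/def2-SVP raises the barrier, counted from the reactant at its lowest located minimum, by 5.5 kcal/mol.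

Solvent comes last. At B3LYP-D3(BJ)/def2-SVP, in electronic energy, a conductor-like polarizable continuum model of acetonitrile in place of the gas phase raises the barrier, counted from the reactant at its lowest located minimum, by 1.5 kcal/mol. At B3LYP-D3(BJ)/def2-SVP, in electronic energy, the SMD (solvation model based on density) continuum model of acetonitrile in place of the gas phase raises the barrier, counted from the reactant at its lowest located minimum, by 1.3 kcal/mol. The other solvent is toluene. At B3LYP-D3(BJ)/def2-SVP, in electronic energy, a conductor-like polarizable continuum model of toluene in place of the gas phase moves the barrier, counted from the reactant at its lowest located minimum, by 0.8 kcal/mol: the two values count as about the same. At B3LYP-D3(BJ)/def2-SVP, in electronic energy, the SMD (solvation model based on density) continuum model of toluene in place of the gas phase moves the barrier, counted from the reactant at its lowest located minimum, by 0.4 kcal/mol: the two values count as about the same.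

Where does the step lead? The path ends with a 1.5 kcal/mol reaction energy at ωB97M-V/def2-TZVP//B3LYP-D3(BJ)/def2-SVP in the gas phase, in electronic energy, between the minima at the two ends of the path. The same path has a 0.0 kcal/mol reaction energy at B3LYP-D3(BJ)/def2-SVP in the gas phase, in electronic energy, between the minima at the two ends of the path. The step shows a 2.3 kcal/mol reaction energy at ωB97M-V/def2-TZVP//B3LYP-D3(BJ)/def2-SVP in the gas phase, in electronic energy, between the reactant and the product, each at its lowest located minimum. The blind forecast of 3.0 kcal/mol for the reaction energy in electronic energy between the reactant and the product, each at its lowest located minimum at ωB97M-V/def2-TZVP//B3LYP-D3(BJ)/def2-SVP in the gas phase lies 0.7 kcal/mol over the calculated value and counts as a hit.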